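In the reactant `O=[c:9]1[o:3][c:4](-c2ccccc2)[n:8][n:7]1-c1ccco1`, a phenyl group stands on C4, and a furyl group stands on N7, joined through the furan carbon next to the furan oxygen. The central ring of this molecule has five atoms: going round it, C9, O3, C4, N8 and N7. C9 carries a carbonyl oxygen outside the ring and has two further neighbours, O3 and N7, both ring atoms. O3 and N8 carry no substituent, and the ring holds no hydrogen. The step as drawn is `O=[c:9]1[o:3][c:4](-c2ccccc2)[n:8][n:7]1-c1ccco1>>O=[C:9]=[O:3].c1ccc([C:4]#[N+:8][N-:7]c2ccco2)cc1`. The step drawn here, read from left to right, is a loss of carbon dioxide from a 1,3,4-oxadiazol-2(3H)-one to a nitrile imine.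

Two bonds of the central ring break, C4-O3 and N7-C9, and no new bond between separate atoms forms. These two breaks divide the ring into two fragments. One fragment holds C9, O3 and the carbonyl oxygen; the other holds C4, N8 and N7 with the phenyl and furyl groups. In the first fragment, C9-O3, a single bond as drawn in the ring, rises to a double bond, and C9 now bears two doubly bonded oxygens and nothing else. In the second fragment, C4-N8, drawn as a double bond in the ring, is drawn as a triple bond, and C4 bears only the phenyl group and N8. The open chain carries a positive formal charge on N8 and a negative formal charge on N7, which keeps the furyl group. The two nitrogens stay bonded to each other, and the phenyl and furan rings are drawn alike on both sides.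

Barriers from the reactant at its lowest located minimum, in electronic energy, in the gas phase, on geometries optimised at B3LYP-D3(BJ)/def2-SVP. 50.6 kcal/mol at B3LYP/def2-SVP, 50.7 kcal/mol at B3LYP-D3(BJ)/def2-SVP: this step's barrier moves by +0.1 kcal/mol between the two. Over 35 steps of the class, computed alike, that change has a median of +0.1 kcal/mol; its middle eight tenths run from -0.1 kcal/mol to +0.2 kcal/mol: this step lies inside that span. The class's median move, +0.1 kcal/mol, is small: what counts on a next step of this class computed alike is the allowance: the barrier at B3LYP/def2-SVP with the median added came within 0.2 kcal/mol of the barrier at B3LYP-D3(BJ)/def2-SVP in eight of ten or more of these steps. Tried on this step: 50.7 kcal/mol expected, 50.7 kcal/mol found at B3LYP-D3(BJ)/def2-SVP: off by 0.0 kcal/mol, inside the allowance. With the geometries unchanged, a better level, ωB97M-V/def2-TZVP, gives this step a barrier of 57.8 kcal/mol.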